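Let us start at the board with what the forecaster could see: two structures, the bonds that change, the level, the medium and the question. It saw no number from the calculation, neither an energy nor a length.

We write the reaction as drawn: `COc1ccc([CH:5]=[N+:2]=[N-:6])cc1.C/[CH:9]=[CH:4]\C=O>>COc1ccc([C@H:5]2[N:2]=[N:6][C@H:9](C)[C@@H:4]2C=O)cc1`.

As drawn, from left to right, this step is a 1,3-dipolar cycloaddition of a diazo compound to an alkene.

Partner A is `COc1ccc([CH:5]=[N+:2]=[N-:6])cc1`, which bears N2, C5 and N6, and partner B is `C/[CH:9]=[CH:4]\C=O`, which bears C4 and C9.

We read the drawing slowly. C5 carries the methoxyphenyl ring, C4 carries the aldehyde group and C9 carries the methyl group. Two bonds form, C5-C4 and N6-C9, and a ring of five atoms closes through C5, N2, N6, C9 and C4. C4-C9 drops to a single bond, C5-N2 drops to a single bond, and the drawn product has a double bond between N2 and N6.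

Now we follow the forecaster's line of thought. The forecaster reasoned that the methoxyphenyl group would raise the filled orbital of the dipole and concentrate it on C5, so C5 should be the nucleophilic end. It reasoned that the aldehyde group would make C9 the more electron-poor end of the alkene. The forecaster judged that joining C5 to C4 and N6 to C9 would be the poorer donor-acceptor pairing, and that this would put the transition state somewhat above the one for the other pairing. C5-C4 was expected to be the more advanced bond, though not dramatically shorter than N6-C9. The forecaster expected a further penalty from the cis methyl group at C9 and from partial loss of conjugation between the ring and C5. It guessed a value for the barrier and a length for each forming bond. It pictured the ring as still quite open and the conjugation as largely intact, and it concluded that the transition state should be early.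

With that on the board, we open the calculation and take one item at a time. The path runs in one stage.

Before we talk about energies, we fix our terms: the setting, unless another is named: electronic energy, ωB97M-V/def2-TZVP//B3LYP-D3(BJ)/def2-SVP, the gas phase, with a barrier measured from the complex of the two partners.

We begin with the work of bending the two molecules into place and what they pay back to each other. The 21.6 kcal/mol of electronic energy to distort partner A, the 8.2 kcal/mol of electronic energy to distort partner B and the electronic interaction energy of -21.1 kcal/mol between them add up to the barrier of 8.7 kcal/mol in electronic energy above the separated molecules at B3LYP-D3(BJ)/def2-SVP in the gas phase.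

Then we turn to the climb that concerns us, which comes out as a barrier of 18.3 kcal/mol above the complex of the two partners, in electronic energy at ωB97M-V/def2-TZVP//B3LYP-D3(BJ)/def2-SVP in the gas phase.

The blind forecast of 14.5 kcal/mol for the barrier in electronic energy above the complex of the two partners at ωB97M-V/def2-TZVP//B3LYP-D3(BJ)/def2-SVP in the gas phase was 3.8 kcal/mol too low.

For the whole step, the calculation has a reaction energy of -28.1 kcal/mol between the minima at the two ends of the path, in electronic energy at ωB97M-V/def2-TZVP//B3LYP-D3(BJ)/def2-SVP in the gas phase.

Next we go to the geometry of the saddle point and take the two new contacts one by one. The optimised structure has C5-C4 at 2.28 Å at the transition state.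

The forecast of 2.25 Å for C5-C4 was 0.03 Å too short, which counts as a hit.

The second contact stands at N6-C9 at 2.09 Å.

The forecast of 2.45 Å for N6-C9 was 0.36 Å too long.

For scale, we put the finished ring beside these, with C5-C4 at 1.55 Å at the product end of the path and N6-C9 at 1.49 Å.

Lengths are one measure, and electrons are another. The bond orders are of Wiberg's kind, in the IAO basis and the charges are IAO charges, at B3LYP-D3(BJ)/def2-SVP.

The new contacts carry C5-C4 with a bond order of 0.30 at the transition state and N6-C9 with a bond order of 0.40. The old framework shows C5-N2 with a bond order of 1.26, C4-C9 with a bond order of 1.43 and N2-N6 with a bond order of 2.21.

What about the frontier orbitals of the two molecules? The gap from the HOMO of partner B to the LUMO of partner A at B3LYP-D3(BJ)/def2-SVP, 5.4 eV, is larger than the gap from the HOMO of partner A to the LUMO of partner B at B3LYP-D3(BJ)/def2-SVP, 3.5 eV.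

We follow the electrons across, and partner A has given up 0.14 e of charge at the transition state, while partner B has taken up 0.14 e of charge at the transition state.

How far have the new bonds come? C5-C4 has covered 31% of the way to its product bond order at the transition state, and N6-C9 has covered 41% of the way to its product bond order. The forecast that C5-C4 would be the more advanced bond does not hold: N6-C9 is ahead. The two forming bonds have made 36% of their change in bond order on average.

The blind forecast that the transition state would be early holds: the transition state is early.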